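Let us start with what the two structures carry. In `C[C:4](C)=[N+:5]=[N-:9]` the carbon C4 bears two methyl groups and is joined to N5, the middle nitrogen, with N9 at the end of the chain. In `COC(C[C:3]#[CH:1])OC` C1 is the terminal alkyne carbon and holds one hydrogen. C3, the inner alkyne carbon, carries a methylene group, and next to that stands a carbon with two methoxy groups.

Here is the step as drawn: `C[C:4](C)=[N+:5]=[N-:9].COC(C[C:3]#[CH:1])OC>>COC(C[C:3]1=[CH:1][N:9]=[N:5][C:4]1(C)C)OC`. Two bonds form, C4-C3 and N9-C1. C4-N5 drops to a single bond, and the triple bond C3-C1 becomes a double bond. The product has a five-membered ring of C4, C3, C1, N9 and N5, with the two methyl groups on C4 and the side chain on C3.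

As drawn, from left to right, this step is a 1,3-dipolar cycloaddition of a diazo compound to an alkyne.

At the saddle point the reacting atoms form a ring of five atoms. We have that saddle point and the minima on both sides as optimised at B3LYP-D3(BJ)/def2-SVP. How high is the barrier on that surface? What does the reaction energy come to? And what do other levels give on those geometries?

First, our convention: unless something else is named, an energy here is an electronic energy at B3LYP-D3(BJ)/def2-SVP in the gas phase and a barrier is counted from the separated molecules. For the step as optimised, the calculation gives a 10.4 kcal/mol barrier in electronic energy above the separated molecules at B3LYP-D3(BJ)/def2-SVP in the gas phase. Going from the reactants to `COC(CC1=CN=NC1(C)C)OC`, we have a reaction energy that comes to -57.8 kcal/mol in electronic energy between the separate, relaxed molecules of the two sides at B3LYP-D3(BJ)/def2-SVP in the gas phase.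

Every other level here is a single point on those geometries. We take them one at a time. The next single point yields a 9.9 kcal/mol barrier in electronic energy above the separated molecules at PBE0-D3(BJ)/def2-SVP//B3LYP-D3(BJ)/def2-SVP in the gas phase. For the whole step it yields a reaction energy that comes to -66.2 kcal/mol in electronic energy between the separate, relaxed molecules of the two sides at PBE0-D3(BJ)/def2-SVP//B3LYP-D3(BJ)/def2-SVP in the gas phase. How does that barrier stand against the geometry's own level? Set against B3LYP-D3(BJ)/def2-SVP, PBE0-D3(BJ)/def2-SVP//B3LYP-D3(BJ)/def2-SVP moves the barrier, counted from the separated molecules, by 0.5 kcal/mol: the two values count as about the same; both barriers are in electronic energy in the gas phase.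

One more level remains on the board. Here we find a 13.2 kcal/mol barrier in electronic energy above the separated molecules at ωB97X-D/def2-SVP//B3LYP-D3(BJ)/def2-SVP in the gas phase. For the whole step we write down a reaction energy that comes to -64.1 kcal/mol in electronic energy between the separate, relaxed molecules of the two sides at ωB97X-D/def2-SVP//B3LYP-D3(BJ)/def2-SVP in the gas phase. And the shift in the barrier? Set against B3LYP-D3(BJ)/def2-SVP, ωB97X-D/def2-SVP//B3LYP-D3(BJ)/def2-SVP raises the barrier, counted from the separated molecules, by 2.8 kcal/mol; both barriers are in electronic energy in the gas phase.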